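`FC(F)(F)c1ccc([N:5]=[N+:2]=[N-:9])cc1.C=CC[CH:3]=[CH2:8]`

Two bonds have to be made: N5-C8 forms and N9-C3 forms. Nothing is drawn as breaking, and that is already worth checking against the structures. The azide `FC(F)(F)c1ccc([N:5]=[N+:2]=[N-:9])cc1` carries N5 on the ring that bears the trifluoromethyl group, with N2 in the middle and N9 at the open end. The partner `C=CC[CH:3]=[CH2:8]` offers C3 and C8 as one of its two terminal double bonds; the other double bond stays as an allyl side chain on C3. C8-C3 drops to a single bond, and so does N5-N2. The product is `C=CC[C@H:3]1[N:9]=[N:2][N:5](c2ccc(C(F)(F)F)cc2)[CH2:8]1`, a ring of five atoms in which C8 is a methylene group next to N5. At the saddle point the reacting atoms N5, N2, N9, C3 and C8 form a ring of five atoms as well.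

What has to be known before any height is quoted? The convention: energies are given in electronic energy at B3LYP-D3(BJ)/def2-SVP in the gas phase, unless something else is named, and a barrier is counted from the separated molecules. The saddle point and the minima on both sides were optimised there, and every other level named below is a single point on those structures.

How high is the barrier at the geometry's own level? The optimised structures yield a barrier of 11.7 kcal/mol in electronic energy above the separated molecules at B3LYP-D3(BJ)/def2-SVP in the gas phase. And what does the step release? The calculation finds a reaction energy in electronic energy between the separate, relaxed molecules of the two sides at B3LYP-D3(BJ)/def2-SVP in the gas phase that comes to -32.0 kcal/mol.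

How far does a quoted barrier depend on the level named beside it? Take the nearest name to begin with, and the single points have a barrier of 19.3 kcal/mol in electronic energy above the separated molecules at B3LYP/def2-SVP//B3LYP-D3(BJ)/def2-SVP in the gas phase. Set against the geometry's own level, in electronic energy in the gas phase, the change from B3LYP-D3(BJ)/def2-SVP to B3LYP/def2-SVP//B3LYP-D3(BJ)/def2-SVP raises the barrier, counted from the separated molecules, by 7.6 kcal/mol. The matching energy of the whole step is a reaction energy in electronic energy between the separate, relaxed molecules of the two sides at B3LYP/def2-SVP//B3LYP-D3(BJ)/def2-SVP in the gas phase that comes to -24.6 kcal/mol.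

What of the other family of levels? With the first of its two basis sets, the same structures give a barrier of 15.5 kcal/mol in electronic energy above the separated molecules at M06-2X/6-31G(d)//B3LYP-D3(BJ)/def2-SVP in the gas phase. Here in electronic energy in the gas phase, the change from B3LYP-D3(BJ)/def2-SVP to M06-2X/6-31G(d)//B3LYP-D3(BJ)/def2-SVP raises the barrier, counted from the separated molecules, by 3.9 kcal/mol. For the step as a whole one finds a reaction energy in electronic energy between the separate, relaxed molecules of the two sides at M06-2X/6-31G(d)//B3LYP-D3(BJ)/def2-SVP in the gas phase that comes to -38.9 kcal/mol.

And with the second basis set? The result is a barrier of 17.5 kcal/mol in electronic energy above the separated molecules at M06-2X/6-311+G(d,p)//B3LYP-D3(BJ)/def2-SVP in the gas phase. Beside it stands a reaction energy in electronic energy between the separate, relaxed molecules of the two sides at M06-2X/6-311+G(d,p)//B3LYP-D3(BJ)/def2-SVP in the gas phase that comes to -34.9 kcal/mol. As for the distance from the starting value, in electronic energy in the gas phase, the change from B3LYP-D3(BJ)/def2-SVP to M06-2X/6-311+G(d,p)//B3LYP-D3(BJ)/def2-SVP raises the barrier, counted from the separated molecules, by 5.9 kcal/mol.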